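In `Cl[C:1]#[N+:9][O-:2]` a chlorine atom sits on C1, which is drawn with a triple bond to the positively charged N9, and N9 carries the negatively charged O2. Its partner `CO[C:3]1=[CH:4]CCC1=O` is a five-membered carbocycle in which the C3-C4 double bond lies next to a ketone: C3 bears a methoxy group and is joined directly to the carbonyl carbon, while C4 bears one hydrogen and a ring methylene. In the product `CO[C@:3]12C(=O)CC[C@H:4]1[O:2][N:9]=[C:1]2Cl` two bonds are new. C1-C3 forms, and O2-C4 forms. C3-C4 drops to a single bond, and the triple bond C1-N9 is drawn as a double bond in the product. The new heterocycle shares the C3-C4 edge with the carbocycle, so C3 becomes a quaternary centre holding the methoxy group, the carbonyl carbon, C4 and the chlorine-bearing C1.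

At the saddle point the reacting atoms form a ring of five atoms. The saddle point and the minima on both sides were optimised at B3LYP-D3(BJ)/def2-SVP, and every other level discussed for this case is a single point on those geometries. What remains open is a matter of numbers. How high is the barrier, and by how much does the value differ when the level is exchanged? As a convention for what comes next, the level is B3LYP-D3(BJ)/def2-SVP in the gas phase and the energies are given in electronic energy, unless something else is named; a barrier is counted from the separated molecules.

The shifts are taken before the absolute values. For the level that keeps the same family name, in electronic energy in the gas phase, the change from B3LYP-D3(BJ)/def2-SVP to B3LYP/6-31G(d)//B3LYP-D3(BJ)/def2-SVP raises the barrier, counted from the separated molecules, by 6.3 kcal/mol. For the remaining level, in electronic energy in the gas phase, the change from B3LYP-D3(BJ)/def2-SVP to PBE0-D3(BJ)/def2-TZVP//B3LYP-D3(BJ)/def2-SVP raises the barrier, counted from the separated molecules, by 3.4 kcal/mol.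

With the shifts stated, the absolute values can be set side by side for this one saddle point: the barrier in electronic energy above the separated molecules in the gas phase, always with the saddle point and the minima on both sides as optimised at B3LYP-D3(BJ)/def2-SVP, comes to 5.9 kcal/mol at B3LYP-D3(BJ)/def2-SVP, 12.2 kcal/mol at B3LYP/6-31G(d) and 9.3 kcal/mol at PBE0-D3(BJ)/def2-TZVP.

The energy of the whole step is treated separately. At the geometry's own level the calculation gives a -43.4 kcal/mol reaction energy in electronic energy between the separate, relaxed molecules of the two sides at B3LYP-D3(BJ)/def2-SVP in the gas phase. The first single-point evaluation yields a -40.0 kcal/mol reaction energy in electronic energy between the separate, relaxed molecules of the two sides at B3LYP/6-31G(d)//B3LYP-D3(BJ)/def2-SVP in the gas phase. The other one comes out as a -45.6 kcal/mol reaction energy in electronic energy between the separate, relaxed molecules of the two sides at PBE0-D3(BJ)/def2-TZVP//B3LYP-D3(BJ)/def2-SVP in the gas phase.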